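`C=C[C:3]#[N+:4][O-:6].C[C:5](c1cccs1)=[O:1]`

Bonds to make: C3-O1 and O6-C5, in `C=C[C:3]#[N+:4][O-:6].C[C:5](c1cccs1)=[O:1]>>C=C[C:3]1=[N:4][O:6][C@@:5](C)(c2cccs2)[O:1]1`. The drawing breaks no bond outright. The step drawn here, read from left to right, is a 1,3-dipolar cycloaddition of a nitrile oxide to a carbonyl group. The nitrile oxide is `C=C[C:3]#[N+:4][O-:6]`: C3 is triple-bonded to N4, N4 carries the formal plus charge, and O6 on N4 carries the formal minus charge. C3 also bears a vinyl group. The other partner, `C[C:5](=[O:1])c1cccs1`, is a ketone: C5 is double-bonded to O1 and bears a methyl group and a thienyl group, attached through the ring carbon next to sulfur. The two reacting ends of the nitrile oxide are C3 and O6, with N4 between them; the ketone offers O1 and C5. New in `C=C[C:3]1=[N:4][O:6][C@@:5](C)(c2cccs2)[O:1]1` is a five-membered ring of C3, N4, O6, C5 and O1, with no formal charges left. C3-N4 is drawn double there, where it was triple, and O1-C5 drops to a single bond. C5 now bears four different substituents, O1, O6, methyl and thienyl, and is a stereocentre drawn with one configuration. Gas phase, electronic energies, barriers from the separated molecules; the geometries come from B3LYP-D3(BJ)/def2-SVP. 16.8 kcal/mol at B3LYP/def2-SVP, 9.8 kcal/mol at B3LYP-D3(BJ)/def2-SVP: this step's barrier moves by -7.0 kcal/mol between the two. In its class, 74 steps computed alike, the same change comes to -5.5 kcal/mol in the median and to between -6.6 kcal/mol and -4.8 kcal/mol in eight of ten: this step lies under the lower end of that span. Take what B3LYP/def2-SVP gives for the barrier of a next step computed alike, add the class's median, and the result estimates the B3LYP-D3(BJ)/def2-SVP barrier within an allowance of 1.1 kcal/mol: of the steps counted, eight of ten or more bear that out. This step's own barriers, 16.8 kcal/mol at B3LYP/def2-SVP and 9.8 kcal/mol at B3LYP-D3(BJ)/def2-SVP, differ by 7.0 kcal/mol; the sum with the median, 11.3 kcal/mol, is 1.5 kcal/mol off, outside the allowance. This step does not belong to the 74 steps counted.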